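Reactant and products as drawn: `COC(=O)[C@@H]1C[C@@H:9]2[C:2](C(=O)OC)=[CH:3][C@H:6]1[C:1](=O)[O:4]2>>COC(=O)[C@@H]1C[CH:9]=[C:2](C(=O)OC)[CH:3]=[CH:6]1.O=[C:1]=[O:4]`. The step drawn here, read from left to right, is a retro-Diels-Alder loss of carbon dioxide from the bicyclic adduct of a 2-pyrone and an alkene. A synthetic chemist looks for the ester groups, and one of them sits right on a reacting atom: C2 carries it and is double-bonded to C3, which bears a hydrogen. C9, next to C2, carries a hydrogen and the ring oxygen O4, and its third ring neighbour is a methylene carbon. C6, next to C3, carries a hydrogen and the carbonyl carbon C1, and its third ring neighbour is an unlabelled carbon that bears the second ester group. That carbon and the methylene carbon are bonded to each other. C9 and C6 are the two bridgeheads of the reactant, linked by three bridges of two atoms each: C2 and C3, the two unlabelled ring carbons, and O4 and C1. C1 has a doubly bonded oxygen and single bonds to O4 and C6. In this step the bridge of O4 and C1 comes away whole: C6-C1 breaks and C9-O4 breaks. O4-C1 rises to a double bond, and the departing unit is carbon dioxide. In the six-membered carbon ring that remains, C2-C9 rises to a double bond and C6-C3 rises to a double bond, while C3-C2 drops to a single bond. A barrier is counted from the reactant at its lowest located minimum; every structure stays as optimised in the gas phase; a solvent model changes the energy alone; the barriers told here are electronic energies, all at B3LYP-D3(BJ)/def2-SVP. This step has a barrier of 31.3 kcal/mol in the gas phase and one of 30.6 kcal/mol in a conductor-like polarizable continuum model of acetonitrile: a change of -0.7 kcal/mol. Among the steps counted for the class, 400 in all, eight of ten shifts lie from -2.4 kcal/mol to -0.8 kcal/mol, around a median of -1.8 kcal/mol; this step is one of the counted; it lies above that span. For a further step that belongs to this class, the estimate of the barrier in the conductor-like model of acetonitrile is the value in the gas phase less 1.8 kcal/mol, plus or minus 1.0 kcal/mol, the span's greatest distance from the median; what the margin covers is the shift's spread among the counted steps, not a model's error; at 1.0 kcal/mol the margin is over half of the median's 1.8 kcal/mol: the rule says which way the barrier shifts rather than how far. Worked through for this step, 31.3 kcal/mol less 1.8 kcal/mol equals 29.5 kcal/mol; the calculation in the conductor-like model of acetonitrile gives 30.6 kcal/mol; the gap, 1.1 kcal/mol, lies outside the margin; the barrier in the gas phase, left as it is, lies 0.7 kcal/mol from the value computed in the conductor-like model of acetonitrile: nearer than the rule's estimate.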